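Notes to self, reading the drawing first: `C[S@:8](=[O:3])[S:6][CH2:4]CC#N>>C[S:8][OH:3].N#CC[CH:4]=[S:6]`. S8 carries a methyl group, O3 on a drawn double bond, and S6, and it is a stereocentre. S6 links S8 to C4. C4 carries H4, a second hydrogen and a cyanomethyl group. As drawn, from left to right, this step is a syn elimination of a thiosulfinate over five centres, giving a thiocarbonyl compound and a sulfenic acid. Going by the labels, H4-C4 breaks and H4-O3 forms, and S6-S8 breaks in the same step. C4-S6 rises to a double bond, and S8-O3 drops to a single bond. At the saddle point the reacting atoms H4, O3, S8, S6 and C4 form a ring of five atoms. Two molecules come out: in the sulfenic acid O3 now bears the former H4 and S8 is no longer a stereocentre; in the thiocarbonyl compound S6 is a terminal atom and C4 bears a single hydrogen. B3LYP-D3(BJ)/def2-SVP for energies, geometries and harmonic frequencies alike, an ideal gas at 298.15 K and 1 atm; in this class one molecule passes through the saddle point, and barriers count from the reactant at its lowest located minimum. A free energy of activation holds more than the electronic barrier: the changes in zero-point energy and thermal enthalpy, and the entropy change times minus the temperature. This step's barrier: 16.1 kcal/mol in electronic energy, 12.7 kcal/mol in free energy; the correction is -3.4 kcal/mol. 96 steps counted for the class: a median correction of -3.2 kcal/mol, four in five between -4.1 kcal/mol and -2.8 kcal/mol; this step's correction lies inside that range. For a further step of the class: its electronic barrier less 3.2 kcal/mol, margin 0.9 kcal/mol: enough in at least four of five counted steps. Here: 12.9 kcal/mol with the median correction, 12.7 kcal/mol by the calculation: 0.2 kcal/mol apart, inside the margin. A basis as small as def2-SVP describes oxidised sulfur poorly. With the geometries unchanged, a better level, ωB97M-V/def2-TZVP, gives this step an electronic barrier of 26.1 kcal/mol.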